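Bonds to make and break, reading off `FC(F)(F)c1ccc([C:2](=[O:7])[N-:6][N+:8]#[C:3]c2ccccc2)cc1>>FC(F)(F)c1ccc(-[c:2]2[o:7][c:3](-c3ccccc3)[n:8][n:6]2)cc1`: C3-O7 is the one new bond, and no bond breaks outright. As drawn, from left to right, this step is a ring closure of an N-acyl nitrile imine to a 1,3,4-oxadiazole.

Now the account, atom by atom, for when I come back to this. The left side is one molecule, an open chain that runs O7, C2, N6, N8, C3. O7 is the carbonyl oxygen, double-bonded to C2. N6 is single-bonded to C2 and carries the formal negative charge. N8 carries the formal positive charge and is triply bonded to C3. The two charges sit on neighbouring nitrogens and cancel, so the molecule as drawn is neutral overall.

On the right the charges are gone and the two ends of the chain are joined: O7 is now bonded to both C2 and C3, and N6 and N8 are still bonded to each other. The product's ring has five members: one oxygen, two carbons and two nitrogens.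

Writing that ring with alternating double bonds, three further bonds change order. C2-O7 drops to a single bond. N6-C2 rises to a double bond. C3-N8 goes from the triple bond of the chain to a double bond in the ring. The nitrogen-nitrogen bond is drawn single on both sides.

Next, what sits on the reacting atoms. C2 bears a phenyl ring with a trifluoromethyl group at the para position, opposite the point where C2 is attached. C3 bears a plain phenyl ring with no substituent. N6 and N8 carry no group at all, and O7 has no partner other than C2 on the left side. No hydrogen sits on any of these five atoms. Both aryl groups come through unchanged, each on the same carbon as in the reactant, and in the product they stand on the two ring carbons, with O7 between those carbons on one side and the two nitrogens on the other.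

Counted from the minimum at the reactant end of the path, the energies are electronic, at B3LYP-D3(BJ)/def2-SVP in the gas phase; how far a bond has come is measured by the share made of its change in Wiberg bond order from end to end of the path. The step has a barrier of 6.7 kcal/mol and a reaction energy of -31.4 kcal/mol. The saddle point in numbers: C3-O7 2.30 Å (bond order 0.21). There the forming bond has come 16% of its way; in its class, 44 steps computed alike, the median is 16% and eight of ten lie between 16% and 17%: this step lies at the lower edge of that span, within a point of its end. These steps split at their median reaction energy, -31.9 kcal/mol: the more downhill half has its saddle points at a median of 16%, the other half at 17%: within a point of each other: in this class the two halves do not part; this step is of the less downhill half. Three classes computed alike, in the order of their median reaction energies, each with that median and with the median of how far the bonds have come at its saddle points: this step's own class, 44 steps: -31.9 kcal/mol, 16%; 55 steps of the kind a 4 pi electrocyclic ring closure of a pentadienyl cation: -19.9 kcal/mol, 29%; 382 steps of the kind a cheletropic loss of carbon monoxide from a cyclic ketone to a diene: +28.9 kcal/mol, 58%. On a next step of this step's class allow for one point to either side of the class's median: eight of ten or more of its steps lie within that. B3LYP-D3(BJ)/def2-SVP puts this step's reaction energy too high: on the same geometries ωB97M-V/def2-TZVP gives -39.7 kcal/mol. At ωB97M-V/def2-TZVP the median reaction energy for this step's class would be about -41 kcal/mol in place of -31.9 kcal/mol.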